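How high is the barrier when this diazo compound meets this alkyne, and what does the transition state look like?

Let us begin with what the forecaster had in hand. It could see the two structures, the bonds that change, the level and the medium, and it could see no number of the calculation: no energy, no length, no bond order. Here is the step as it was drawn: `C[CH:9]=[N+:3]=[N-:4].c1ccc(C[C:5]#[CH:1])nc1>>C[C@H:9]1[N:3]=[N:4][CH:1]=[C:5]1Cc1ccccn1`. As drawn, from left to right, this step is a 1,3-dipolar cycloaddition of a diazo compound to an alkyne. Partner A is `C[CH:9]=[N+:3]=[N-:4]`, which bears N3, N4 and C9, and partner B is `[CH:1]#[C:5]Cc1ccccn1`, which bears C1 and C5.

Read the drawing slowly. In partner A, C9 carries a methyl group and one hydrogen, C9 is joined to N3, and N3 is joined to N4. Partner B has the triple bond C5-C1: C1 is the terminal carbon, and C5 carries the methylene group that links it to the pyridine ring. Two bonds form, C9-C5 and N4-C1, and they close a five-membered ring made of C9, N3, N4, C1 and C5. C9-N3 drops to a single bond, C5-C1 goes from triple to double, and C9 becomes a stereocentre.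

Now follow the forecast. The forecaster reasoned that the barrier would come from the loss of pi bonding and from the distortion of both partners into the bent shape the ring demands. It judged C5 to be an awkward site for attack by C9. The methyl group on C9 should add a mild cost at that same bond. Turning to the lengths, the forecaster argued that C9 would carry most of the nucleophilic character of the dipole. It reasoned that the methyl group would raise that character further. So C9-C5 should be the shorter forming bond, and N4-C1 should be noticeably longer. The forecaster guessed a value for the barrier and one for each forming length. The forecaster pictured both bonds as still long at the transition state and the alkyne as only slightly bent. The forecaster concluded that the transition state would be central.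

Now we can open the calculation, one question at a time. You asked about the height as well, and that answer comes at the end, once the shape is clear. Start with the saddle point itself. The saddle point has a single imaginary frequency of 469i cm-1, and the path has a single stage.

Look at the bond joining the two carbons. The optimised structure has C9-C5 measuring 2.26 Å at the transition state, and the forecast of 2.22 Å for C9-C5 was 0.04 Å too short, which counts as a hit. On the nitrogen side, the same structure has N4-C1 measuring 2.32 Å. The forecast of 2.42 Å for N4-C1 was 0.10 Å too long, which counts as a hit. For scale, the finished ring has C9-C5 measuring 1.50 Å at the product end of the path and N4-C1 measuring 1.42 Å.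

Lengths are one ruler, and bond orders are another. Here the charges are IAO charges and the bond orders are of Wiberg's kind, in the IAO basis, at B3LYP-D3(BJ)/def2-SVP. The forming bonds show C9-C5 with a bond order of 0.30 at the transition state and N4-C1 with a bond order of 0.26. Elsewhere among the reacting atoms the structure has C9-N3 with a bond order of 1.31, C5-C1 with a bond order of 2.57 and N3-N4 with a bond order of 2.28. Now put the forming bonds on a common scale: on average the two forming bonds stand at 26% of their change in bond order, with a synchronicity of 0.89 at the transition state. The blind forecast that the transition state would be central does not hold: the saddle point is early.

Next, look at the electrons. Between the partners, partner A has given up 0.11 e of charge at the transition state, and partner B has taken up 0.11 e of charge at the transition state. Among the frontier orbitals, the gap from the HOMO of partner A to the LUMO of partner B at B3LYP-D3(BJ)/def2-SVP, 4.8 eV, is smaller than the gap from the HOMO of partner B to the LUMO of partner A at B3LYP-D3(BJ)/def2-SVP, 5.8 eV.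

That leaves the energies, and first we must agree on how they are counted. For these, the setting, unless another is named: electronic energy, ωB97M-V/def2-TZVP//B3LYP-D3(BJ)/def2-SVP, the gas phase, with a barrier measured from the separated molecules. The step as a whole carries a reaction energy of -59.5 kcal/mol in electronic energy between the separate, relaxed molecules of the two sides at ωB97M-V/def2-TZVP//B3LYP-D3(BJ)/def2-SVP in the gas phase. On the way there, each partner pays for its shape at the saddle point, and the electronic distortion energy of partner A at B3LYP-D3(BJ)/def2-SVP in the gas phase, 16.3 kcal/mol, is larger than that of partner B, 11.0 kcal/mol. Against that cost stands an electronic interaction energy of -16.0 kcal/mol between the two distorted partners at the transition state at B3LYP-D3(BJ)/def2-SVP in the gas phase.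

Now the barrier you asked about. The calculation gives a barrier that comes to 11.2 kcal/mol in electronic energy above the separated molecules at B3LYP-D3(BJ)/def2-SVP in the gas phase. Beside it stands a barrier that comes to 14.9 kcal/mol in electronic energy above the separated molecules at ωB97M-V/def2-TZVP//B3LYP-D3(BJ)/def2-SVP in the gas phase. The blind forecast of 17.0 kcal/mol for the barrier in electronic energy above the separated molecules at ωB97M-V/def2-TZVP//B3LYP-D3(BJ)/def2-SVP in the gas phase was 2.1 kcal/mol too high.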